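Which bonds have to be made, and which change, in `CS[CH:1]=[C:6]=O.C[C:9]1=[CH:2]C1>>CS[C@@H:1]1[C:6](=O)[C@H:2]2C[C@@:9]12C`?

The new bonds are C1-C9 and C6-C2; C1-C6 drops to a single bond and C2-C9 drops to a single bond.

As drawn, from left to right, this step is a [2+2] cycloaddition of a ketene with an alkene to a cyclobutanone.

On the left stands the ketene: C1 carries a hydrogen and a methylthio group, bound through sulfur, and C6 carries the oxygen. Beside it stands a cyclopropene, with C2 and C9 as its doubly bonded ring carbons. C2 carries a hydrogen, C9 carries a methyl group, and a methylene carbon completes the three-membered ring. On the right stands a single bicyclic ketone. Its four-membered ring runs C1, C6, C2, C9, with the carbonyl carbon C6 between C1 and C2. The edge C2-C9 is shared with the three-membered ring. C9 ends up bonded to four carbons: C1, C2, the methylene carbon and its methyl group. The drawing fixes the configuration at C1, C2 and C9.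

By reaction energy is meant the difference between the separate, relaxed molecules of the two sides; both levels are run on one set of geometries, from B3LYP-D3(BJ)/def2-SVP; the comparison is of electronic energies in the gas phase.

For this step the calculation gives a reaction energy of -48.7 kcal/mol at M06-2X/def2-TZVP and of -51.9 kcal/mol at ωB97M-V/def2-TZVP: a shift of -3.2 kcal/mol.

In this class, with 85 steps counted, the shift has its median at -2.9 kcal/mol; -3.6 kcal/mol to -2.5 kcal/mol holds eight of ten; this step, one of those counted, lies inside that span.

For a further step in this class, the class's rule gives its reaction energy at ωB97M-V/def2-TZVP as the one at M06-2X/def2-TZVP less 2.9 kcal/mol, allowing 0.7 kcal/mol (how far the span above reaches from its median); that margin is on the change of level alone.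

Worked on this step, -48.7 kcal/mol less 2.9 kcal/mol makes -51.6 kcal/mol, where ωB97M-V/def2-TZVP gives -51.9 kcal/mol, 0.3 kcal/mol away, inside the margin.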